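Start with what the drawing tells you about the groups on the reacting atoms: `COC(=O)[N-:6]/[N+:8](C)=[N:2]/C.C/[CH:1]=[CH:9]\C>>COC(=O)[N:6]1[N:8](C)[N:2](C)[C@H:1](C)[C@@H:9]1C`. N6 bears the ester group and the formal negative charge, N8 bears a methyl group and the formal positive charge, and N2 bears a methyl group. Across the double bond, C1 and C9 each bear one methyl group, and the two methyl groups stand cis. What has to change? N2-C1 forms and N6-C9 forms, N2-N8 drops to a single bond, and C1-C9 drops to a single bond, so a ring of five atoms closes.

As drawn, from left to right, this step is a 1,3-dipolar cycloaddition of an azimine to an alkene.

What would you expect from the structures alone? The forecaster reasoned that the azimine should pay little for bending toward the transition state. It thought that its frontier orbitals lay high. It argued that the ester on N6 should lower that reactivity slightly. It expected the two alkene methyl groups to raise the barrier somewhat. For the overall step, the forecaster judged that the two weak nitrogen-nitrogen single bonds of the ring should limit the gain. It expected the loss of the dipole's charge separation to carry the step downhill all the same.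

Now for numbers: what follows is electronic energy at ωB97M-V/def2-TZVP on geometries from B3LYP-D3(BJ)/def2-SVP in the gas phase wherever nothing else is named, with each barrier counted from the separated molecules. The path computed for this step runs through the endo saddle point. How high is the climb? The calculation gives a 13.1 kcal/mol barrier in electronic energy above the separated molecules at ωB97M-V/def2-TZVP//B3LYP-D3(BJ)/def2-SVP in the gas phase. The blind forecast of 17.0 kcal/mol for the barrier in electronic energy above the separated molecules at ωB97M-V/def2-TZVP//B3LYP-D3(BJ)/def2-SVP in the gas phase came out 3.9 kcal/mol too high.

That same saddle point can be quoted in other kinds of energy, so take them one at a time. With zero-point energy you have a 14.6 kcal/mol barrier in electronic energy with zero-point energy above the separated molecules at ωB97M-V/def2-TZVP//B3LYP-D3(BJ)/def2-SVP in the gas phase. Enthalpy brings a 13.8 kcal/mol barrier in enthalpy above the separated molecules at ωB97M-V/def2-TZVP//B3LYP-D3(BJ)/def2-SVP in the gas phase. The harmonic treatment of free energy comes to a 28.2 kcal/mol barrier in free energy (harmonic, 1 atm) above the separated molecules at ωB97M-V/def2-TZVP//B3LYP-D3(BJ)/def2-SVP in the gas phase. Handle the low modes after Grimme and you get a 28.3 kcal/mol barrier in free energy (low modes after Grimme, 1 atm) above the separated molecules at ωB97M-V/def2-TZVP//B3LYP-D3(BJ)/def2-SVP in the gas phase.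

What is a standard state? The standard state of a free energy is the reference concentration of each dissolved molecule, the amount per volume at which its free energy is counted. Change it and the same treatment of the low modes comes to a 26.4 kcal/mol barrier in free energy (low modes after Grimme, 1 M) above the separated molecules at ωB97M-V/def2-TZVP//B3LYP-D3(BJ)/def2-SVP in the gas phase.

From where do you count? Move the zero and you find a 19.7 kcal/mol barrier in electronic energy above the complex of the two partners at ωB97M-V/def2-TZVP//B3LYP-D3(BJ)/def2-SVP in the gas phase. Counted from the complex of the two partners the barrier in electronic energy at B3LYP-D3(BJ)/def2-SVP in the gas phase is 8.7 kcal/mol higher than counted from the separated molecules. The depth of the complex is no sharp number here: in a double-zeta basis close partners borrow each other's basis functions, and that lowers both the complex and the transition state by a few kcal/mol against the separated molecules.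

Where does the step lead? The path has a reaction energy of -34.5 kcal/mol in electronic energy between the minima at the two ends of the path at ωB97M-V/def2-TZVP//B3LYP-D3(BJ)/def2-SVP in the gas phase. The two sides show a reaction energy of -43.3 kcal/mol in electronic energy between the separate, relaxed molecules of the two sides at ωB97M-V/def2-TZVP//B3LYP-D3(BJ)/def2-SVP in the gas phase. The blind forecast of -36.0 kcal/mol for the reaction energy in electronic energy between the separate, relaxed molecules of the two sides at ωB97M-V/def2-TZVP//B3LYP-D3(BJ)/def2-SVP in the gas phase came out 7.3 kcal/mol too high.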